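`C(c1nc2c(n1Cc1ccc3n(ccc3c1)C(c1c(cccc1)N[C:4](=O)[O-:7])=O)nc(C)cc2C)C.[CH3:1][Br:8]`

The bonds we have to make and break are O7-C1 and C1-Br8, so we write the step out in full: `C(c1nc2c(n1Cc1ccc3n(ccc3c1)C(c1c(cccc1)N[C:4](=O)[O-:7])=O)nc(C)cc2C)C.[CH3:1][Br:8]>>c12c(cc(cc1)Cn1c3nc(C)cc(c3nc1CC)C)ccn2C(c1ccccc1N[C:4]([O:7][CH3:1])=O)=O.[Br-:8]`. On the left, C4 carries one doubly bonded oxygen, a nitrogen and O7, and O7 bears the formal negative charge. C1 holds three hydrogens and Br8. On the right, O7 is bonded to both C4 and C1, and Br8 stands alone as bromide with the negative charge. O7-C1 forms and C1-Br8 breaks. The fused rings and the ethyl group of the substrate are drawn the same on both sides.

As drawn, the step is a displacement of halide from an alkyl halide by a carbamate anion.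

We put three questions on the board. How high is the barrier of this step? What becomes of that number when we change the kind of energy? And what becomes of it when we change the zero of the count?

Let us fix our terms: the zero is the separated molecules, with gas-phase electronic energy, unless said otherwise. Energies and geometries stem from OrbMol v2, a neural network potential. In the calculation, the transition state stands at a barrier of 4.2 kcal/mol in electronic energy above the separated molecules. The path was followed from a single initial conformer.

Now we change the kind of energy. The treatment of low modes after Grimme gives each vibration an entropy between that of a harmonic oscillator and that of a free rotor, the softer the vibration the closer to the rotor, while zero-point energy and enthalpy stay harmonic. With that treatment, the same transition state stands at a barrier of 16.3 kcal/mol in free energy (Grimme's treatment of low modes, at 298 K and 1 atm) above the separated molecules. Free energy instead of electronic energy lifts the barrier counted from the isolated molecules by 12.1 kcal/mol.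

From where do we count? Two partners offer us two zeros: the molecules apart, or the pair that they form. Back in electronic energy, the second zero gives a barrier of 14.7 kcal/mol in electronic energy above the two partners' complex. Counting from the complex of the two partners instead of the separate molecules puts 10.5 kcal/mol on the electronic barrier. In free energy, the second zero gives a barrier of 15.9 kcal/mol in free energy above the two partners' complex. The potential approximates ωB97M-V in def2-TZVPD.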